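Start at the reactant end of the path, with two separate molecules, and accept only what the drawing shows. One is `Fc1c(F)c(F)c([N:7]=[N+:9]=[N-:3])c(F)c1F`: a benzene ring carrying five fluorine atoms and, on its remaining carbon, a chain of three nitrogens. N7 sits on the ring, N9 in the middle with a formal positive charge, and N3 at the free end with a formal negative charge. The other is `C/[CH:5]=[CH:8]\C`, in which C5 and C8 are joined by a double bond and each carries one methyl group and one hydrogen.

The change as drawn is `Fc1c(F)c(F)c([N:7]=[N+:9]=[N-:3])c(F)c1F.C/[CH:5]=[CH:8]\C>>C[C@@H:5]1[N:7](c2c(F)c(F)c(F)c(F)c2F)[N:9]=[N:3][C@@H:8]1C`.

The step drawn here, read from left to right, is a 1,3-dipolar cycloaddition of an azide to an alkene.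

Check the right-hand side atom by atom. N7 keeps the fluorinated ring and is now bonded to C5 as well. N3, the former free end, is bonded to C8. N9 stands between N7 and N3. C5 and C8 stay joined, and each keeps its methyl group. The product ring holds five atoms: N7, N9, N3, C8 and C5. Two bonds form, N7-C5 and N3-C8. C5-C8 drops to a single bond, and so does N7-N9. The product as drawn carries no formal charges.

Energies and distances have to come from the calculation. Unless something else is named, an energy here is an electronic energy at B3LYP-D3(BJ)/def2-SVP in the gas phase and a barrier is counted from the complex of the two partners. Also, bond orders are Wiberg bond orders in the IAO basis. The path has a single stage.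

Now watch the two pairs of atoms that the drawing joins. How far apart do N7 and C5 stand, and N3 and C8, at a point on the climb? 26% into the stretch of the path in which the bonds change, the electronic energy at B3LYP-D3(BJ)/def2-SVP in the gas phase stands at 18.1 kcal/mol above the complex of the two partners; N7-C5 is 2.38 Å long (bond order 0.14), N3-C8 is 2.31 Å long (0.19).

The sceptic next wants the saddle point itself. Where does the transition state lie? 42% of the stretch of the path in which the bonds change lies before the transition state. How far have the bond changes come there? Judged by how far the bond changes have come at the transition state, 34% on average (under 40% early, over 60% late), the transition state is early; the per cent of the stretch says where it lies on the way, which is another measure. And how high is that saddle point? The calculation gives a barrier of 19.9 kcal/mol at B3LYP-D3(BJ)/def2-SVP in the gas phase, in electronic energy, above the complex of the two partners. Beside it stands a barrier of 23.8 kcal/mol at ωB97M-V/def2-TZVP//B3LYP-D3(BJ)/def2-SVP in the gas phase, in electronic energy, above the complex of the two partners.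

The drawing promised new bonds at N7-C5 and N3-C8, and a promise needs checking. What do those two bonds look like past the saddle point? 74% into the stretch of the path in which the bonds change, the electronic energy at B3LYP-D3(BJ)/def2-SVP in the gas phase stands at 9.1 kcal/mol above the complex of the two partners; N7-C5 is 1.94 Å long (bond order 0.62), N3-C8 is 1.69 Å long (0.80). Is that all? The path goes on beyond the point at 74% of that stretch: the energy there is still 28.4 kcal/mol above the minimum at the product end of the path. For the whole step the calculation returns a reaction energy of -19.3 kcal/mol at B3LYP-D3(BJ)/def2-SVP in the gas phase, in electronic energy, between the minima at the two ends of the path.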